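`Fc1ccccc1[C:1]#[N+:6][S-:3].CC(=O)O[CH:2]=[CH2:5]`

How far along its path does the saddle point of this step lie, and does the step go with others of its class?

The bonds to name are C1-C2, S3-C5, C1-N6 and C2-C5, and all four stand in the reaction as drawn: `Fc1ccccc1[C:1]#[N+:6][S-:3].CC(=O)O[CH:2]=[CH2:5]>>CC(=O)O[C@H:2]1[C:1](c2ccccc2F)=[N:6][S:3][CH2:5]1`. C1-C2 forms between the two molecules, and S3-C5 forms between them as well. C1-N6 goes from a triple bond to a double bond, and C2-C5 drops to a single bond. Neither of these two comes apart, so as drawn two bonds form and none breaks. Two molecules go in and one comes out.

As drawn, from left to right, this step is a 1,3-dipolar cycloaddition of a nitrile sulfide to an alkene.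

Now look at what each atom carries. The nitrile sulfide is `Fc1ccccc1C#[N+][S-]`, with labels `Fc1ccccc1[C:1]#[N+:6][S-:3]`. Its chain of three atoms runs C1, N6, S3. N6 carries the formal plus charge, and S3, at the end of the chain, carries the formal minus charge. C1 bears a phenyl ring, and a fluorine stands on the ring carbon next to the one bonded to C1. N6 and S3 bear no group at all.

The alkene is `C=COC(C)=O`, with labels `CC(=O)O[CH:2]=[CH2:5]`. C2 bears one hydrogen and the oxygen of an acetate ester group, whose carbonyl carbon carries a methyl group. C5 is a methylene end, with two hydrogens and no other group.

The product is `CC(=O)O[C@@H:2]1[CH2:5][S:3][N:6]=[C:1]1c1ccccc1F`. Its ring has five members. Walk around it from C1: C1 is joined to C2, C2 to C5, C5 to S3, S3 to N6, and N6 back to C1. As drawn, the formal charges on N6 and S3 are gone. C1 keeps the fluorophenyl group and holds a double bond to N6. C2 keeps the ester oxygen and its hydrogen, and it is a stereocentre as drawn. C5 remains a methylene, now joined to S3. In the new ring C1 and C2 stand side by side, the aryl group on one and the ester oxygen on the other, while S3 and N6 carry no substituent.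

Energies are electronic, at B3LYP-D3(BJ)/def2-SVP in the gas phase, counted from the complex of the two partners; how far a bond has come means the share made of its change in Wiberg bond order between the path's two ends. The barrier comes to 16.0 kcal/mol, the reaction energy to -30.7 kcal/mol. The saddle point has C1-C2 at 2.20 Å (bond order 0.31) and S3-C5 at 2.61 Å (bond order 0.32). The 410 steps of its class, computed alike, have a median of 27% for how far the two forming bonds have come at the saddle point, and eight of ten lie between 22% and 32%; here it is 33% on the mean: this step lies at the upper edge of that span, within a point of its end. Of these steps the half with a reaction energy of -33.6 kcal/mol or under has its saddle points at a median of 26%, the other half at 29%: in this class the bonds have come less far at the saddle points of the more downhill steps; this step is of the less downhill half. Beside two other classes computed alike, from the most downhill on, each with its median reaction energy and the median of how far the bonds have come at its saddle points: this step's own class, 410 steps: -33.6 kcal/mol, 27%; 165 steps of the kind a hetero-Diels-Alder reaction of a heterodiene with an alkene: -29.0 kcal/mol, 35%; 90 steps of the kind a retro-Diels-Alder loss of an alkyne from a 7-oxanorbornadiene to a furan: +11.2 kcal/mol, 60%. On a next step of this step's class allow for 5 points to either side of the class's median: eight of ten or more of its steps lie within that; less far the more downhill that next step is. This step's reaction energy is better taken from ωB97M-V/def2-TZVP, which on the same geometries gives -41.7 kcal/mol. At ωB97M-V/def2-TZVP the median reaction energy for this step's class would be about -44 kcal/mol in place of -33.6 kcal/mol.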